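`C[C:6](C)=[C:4]=O.COC[C:8]#[CH:7]`

The bonds to be made are C6-C8 and C4-C7, in the reaction `C[C:6](C)=[C:4]=O.COC[C:8]#[CH:7]>>COC[C:8]1=[CH:7][C:4](=O)[C:6]1(C)C`. Nothing is drawn as breaking outright. C6-C4 drops to a single bond, and C7-C8, drawn triple on the left, stands double on the right. What does the drawing itself tell? C6 carries two methyl groups, C4 carries the oxygen, C8 carries the methoxymethyl group and C7 carries one hydrogen. The product holds a four-membered ring of C4, C6, C8 and C7, with a carbonyl group at C4 and a ring double bond between C7 and C8. As drawn, from left to right, this step is a [2+2] cycloaddition of a ketene with an alkyne to a cyclobutenone.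

None of that says how high the barrier is, and a sceptic wants to know at once where any such number comes from. The saddle point and the minima on both sides were optimised at B3LYP-D3(BJ)/def2-SVP; every other level met below is a single point on those structures. Three things have to be known. How high is the barrier at the level of the optimisation? What do the other levels give on those structures? And how far does each figure lie from the one at the level of the optimisation? What follows is electronic energy at B3LYP-D3(BJ)/def2-SVP in the gas phase wherever nothing else is named, with each barrier counted from the separated molecules. The starting figure is a barrier of 17.8 kcal/mol in electronic energy above the separated molecules at B3LYP-D3(BJ)/def2-SVP in the gas phase.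

Is that figure tied to its basis set? Keeping the functional and changing the basis set brings a barrier of 21.1 kcal/mol in electronic energy above the separated molecules at B3LYP-D3(BJ)/def2-TZVP//B3LYP-D3(BJ)/def2-SVP in the gas phase. Is it tied to one functional? Two further levels share a basis set with each other. One of them yields a barrier of 23.1 kcal/mol in electronic energy above the separated molecules at B3LYP/6-31G(d)//B3LYP-D3(BJ)/def2-SVP in the gas phase. The other yields a barrier of 22.2 kcal/mol in electronic energy above the separated molecules at M06-2X/6-31G(d)//B3LYP-D3(BJ)/def2-SVP in the gas phase. A last level, with a basis set met already, remains to be heard, and it brings a barrier of 24.7 kcal/mol in electronic energy above the separated molecules at ωB97X-D/def2-TZVP//B3LYP-D3(BJ)/def2-SVP in the gas phase.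

What of the two ends of the path? Each of these levels also has an answer for the product against the separated reactants. The reference here is a reaction energy in electronic energy between the separate, relaxed molecules of the two sides at B3LYP-D3(BJ)/def2-SVP in the gas phase that comes to -47.9 kcal/mol. With the second basis set, the calculation arrives at a reaction energy in electronic energy between the separate, relaxed molecules of the two sides at B3LYP-D3(BJ)/def2-TZVP//B3LYP-D3(BJ)/def2-SVP in the gas phase that comes to -40.1 kcal/mol. From the first of the pair comes a reaction energy in electronic energy between the separate, relaxed molecules of the two sides at B3LYP/6-31G(d)//B3LYP-D3(BJ)/def2-SVP in the gas phase that comes to -41.9 kcal/mol. From the second of the pair comes a reaction energy in electronic energy between the separate, relaxed molecules of the two sides at M06-2X/6-31G(d)//B3LYP-D3(BJ)/def2-SVP in the gas phase that comes to -49.0 kcal/mol. The last level closes the round with a reaction energy in electronic energy between the separate, relaxed molecules of the two sides at ωB97X-D/def2-TZVP//B3LYP-D3(BJ)/def2-SVP in the gas phase that comes to -46.5 kcal/mol.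

Now the third question: taken against the barrier from the level of the optimisation, how far off is each of the others? Going from B3LYP-D3(BJ)/def2-SVP to B3LYP-D3(BJ)/def2-TZVP//B3LYP-D3(BJ)/def2-SVP, in electronic energy in the gas phase, raises the barrier, counted from the separated molecules, by 3.3 kcal/mol. Next, going from B3LYP-D3(BJ)/def2-SVP to B3LYP/6-31G(d)//B3LYP-D3(BJ)/def2-SVP, in electronic energy in the gas phase, raises the barrier, counted from the separated molecules, by 5.3 kcal/mol. Then, going from B3LYP-D3(BJ)/def2-SVP to M06-2X/6-31G(d)//B3LYP-D3(BJ)/def2-SVP, in electronic energy in the gas phase, raises the barrier, counted from the separated molecules, by 4.4 kcal/mol. And for the last level, going from B3LYP-D3(BJ)/def2-SVP to ωB97X-D/def2-TZVP//B3LYP-D3(BJ)/def2-SVP, in electronic energy in the gas phase, raises the barrier, counted from the separated molecules, by 6.9 kcal/mol.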